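`C[c:3]1[nH][c:1](N)[n:2][c:6]1N`

Question: how does the ring carbon C1 of `C[c:3]1[nH][c:1](N)[n:2][c:6]1N` bond across the ring to C3, how high is the barrier, and where on the path does the transition state lie?

The answer starts from the drawn structures. The reactant is a five-membered ring with two nitrogens. C1 sits between the ring nitrogen that bears hydrogen and N2, and it carries an amino group. C3 carries the methyl group and is joined to the same hydrogen-bearing nitrogen and to C6. C6 carries the second amino group and is joined to N2. With labels the step is `C[c:3]1[nH][c:1](N)[n:2][c:6]1N>>C[C:3]12N[C:1]1(N)[N:2]=[C:6]2N`. One bond, C1-C3, forms. C1, C3 and the hydrogen-bearing nitrogen then make a ring of three atoms, while C1, N2, C6 and C3 make a ring of four atoms, so the product `C[C:3]12N[C:1]1(N)[N:2]=[C:6]2N` is bicyclic. In the product only one double bond is drawn, between C6 and N2.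

What would one expect from these structures alone? The forecaster reasoned that closing the new bond would give up the delocalized bonding of the ring, which the two amino groups should support further. It reasoned that both carbons would have to become tetrahedral inside two small fused rings. The forecaster judged that neither amino group would ease this, and it thought the methyl group would be a bystander. On this reasoning the barrier should lie beyond ordinary pericyclic values. The forecaster held that the product would lie high in energy, so the transition state should look like the product. The forecaster argued that ring distortion and bond formation would progress as one, so it expected a path with no hidden intermediate.

Now the path itself. On conventions, barriers are counted from the minimum at the reactant end of the path; unless something else is named they are given in electronic energy, in the gas phase, at B3LYP-D3(BJ)/def2-SVP; by bond order is meant the Wiberg bond order in the IAO basis, by charge the IAO charge. The thing to watch throughout is the distance between C1 and C3 and the bond order that goes with it. On the reactant side of the summit, at 27% of the stretch of the path in which the bonds change the electronic energy at B3LYP-D3(BJ)/def2-SVP in the gas phase is 80.7 kcal/mol above the minimum at the reactant end of the path, with C1-C3 at 1.84 Å (bond order 0.37). As for the summit, the calculation finds that the transition state lies at 39% of the stretch of the path in which the bonds change. On the position: the blind forecast that the transition state would be late does not hold: judged by how far the bond changes have come, the transition state is central.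

The next thing to look at is the same carbon pair at the product end of the stretch. There, at 97% of the stretch of the path in which the bonds change the electronic energy at B3LYP-D3(BJ)/def2-SVP in the gas phase is 75.7 kcal/mol above the minimum at the reactant end of the path, with C1-C3 at 1.51 Å (bond order 0.85). On the shape of the path: the blind forecast that the path would run in one stage holds: the path runs in one stage.

There remains the height of the summit. The calculation gives a barrier of 81.5 kcal/mol in electronic energy above the minimum at the reactant end of the path at B3LYP-D3(BJ)/def2-SVP in the gas phase. With the energy taken on the same geometries, the calculation gives a barrier of 77.5 kcal/mol in electronic energy above the minimum at the reactant end of the path at ωB97M-V/def2-TZVP//B3LYP-D3(BJ)/def2-SVP in the gas phase. On the height: the blind forecast of 82.0 kcal/mol for the barrier in electronic energy above the minimum at the reactant end of the path at B3LYP-D3(BJ)/def2-SVP in the gas phase came out 0.5 kcal/mol too high, which counts as a hit.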